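`C/[N:2]=[N+:4](\C)[N-:5]C(=O)C(F)F.[CH:7]#[CH:1]`

Five atoms, N2, N4, N5, C1 and C7, form the ring in which the bonds change at the saddle point of `C/[N:2]=[N+:4](\C)[N-:5]C(=O)C(F)F.[CH:7]#[CH:1]>>C[N:2]1[N:4](C)[N:5](C(=O)C(F)F)[CH:1]=[CH:7]1`. The step drawn here, read from left to right, is a 1,3-dipolar cycloaddition of an azimine to an alkyne. In the azimine, N2 and N4 each carry a methyl group, N4 bears the formal positive charge, and N5 bears the formal negative charge and the difluoroacetyl group. Two bonds form, N2-C7 and N5-C1. N2-N4 drops to a single bond, and C7-C1, drawn triple in the alkyne, is drawn double in the product, where the formal charges are gone. The product holds a ring of five atoms.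

The saddle point and the minima on both sides were optimised at B3LYP-D3(BJ)/def2-SVP, and each other level here is a single point on those geometries. What does a change of level do to the barrier of this step? And how high is that barrier at each level? For the numbers that follow, energies are given in electronic energy at B3LYP-D3(BJ)/def2-SVP in the gas phase, unless something else is named, and a barrier is counted from the separated molecules.

The shifts come first. The basis set stays as it was and the density functional changes: going from B3LYP-D3(BJ)/def2-SVP to PBE0-D3(BJ)/def2-SVP//B3LYP-D3(BJ)/def2-SVP, in electronic energy in the gas phase, lowers the barrier, counted from the separated molecules, by 1.2 kcal/mol. With that same density functional and a second basis set, going from B3LYP-D3(BJ)/def2-SVP to PBE0-D3(BJ)/def2-TZVP//B3LYP-D3(BJ)/def2-SVP, in electronic energy in the gas phase, raises the barrier, counted from the separated molecules, by 3.5 kcal/mol. The two remaining levels share one basis set, and each has a density functional of its own. For the first of them, going from B3LYP-D3(BJ)/def2-SVP to M06-2X/6-311+G(d,p)//B3LYP-D3(BJ)/def2-SVP, in electronic energy in the gas phase, raises the barrier, counted from the separated molecules, by 5.2 kcal/mol. For the second, going from B3LYP-D3(BJ)/def2-SVP to ωB97X-D/6-311+G(d,p)//B3LYP-D3(BJ)/def2-SVP, in electronic energy in the gas phase, raises the barrier, counted from the separated molecules, by 6.6 kcal/mol.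

Now the barriers themselves, in the same order. The starting value for this saddle point is a 6.0 kcal/mol barrier in electronic energy above the separated molecules at B3LYP-D3(BJ)/def2-SVP in the gas phase. Next stands a 4.8 kcal/mol barrier in electronic energy above the separated molecules at PBE0-D3(BJ)/def2-SVP//B3LYP-D3(BJ)/def2-SVP in the gas phase. The change of basis set brings a 9.5 kcal/mol barrier in electronic energy above the separated molecules at PBE0-D3(BJ)/def2-TZVP//B3LYP-D3(BJ)/def2-SVP in the gas phase. The third single point yields an 11.2 kcal/mol barrier in electronic energy above the separated molecules at M06-2X/6-311+G(d,p)//B3LYP-D3(BJ)/def2-SVP in the gas phase. The fourth yields a 12.5 kcal/mol barrier in electronic energy above the separated molecules at ωB97X-D/6-311+G(d,p)//B3LYP-D3(BJ)/def2-SVP in the gas phase.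

What of the two ends of the step, the separated molecules and the product? The geometry's own level gives a reaction energy in electronic energy between the separate, relaxed molecules of the two sides at B3LYP-D3(BJ)/def2-SVP in the gas phase that comes to -66.0 kcal/mol. In the same order of levels, the next entry is a reaction energy in electronic energy between the separate, relaxed molecules of the two sides at PBE0-D3(BJ)/def2-SVP//B3LYP-D3(BJ)/def2-SVP in the gas phase that comes to -74.3 kcal/mol. The second basis set brings a reaction energy in electronic energy between the separate, relaxed molecules of the two sides at PBE0-D3(BJ)/def2-TZVP//B3LYP-D3(BJ)/def2-SVP in the gas phase that comes to -65.7 kcal/mol. The third single point yields a reaction energy in electronic energy between the separate, relaxed molecules of the two sides at M06-2X/6-311+G(d,p)//B3LYP-D3(BJ)/def2-SVP in the gas phase that comes to -62.1 kcal/mol. The fourth yields a reaction energy in electronic energy between the separate, relaxed molecules of the two sides at ωB97X-D/6-311+G(d,p)//B3LYP-D3(BJ)/def2-SVP in the gas phase that comes to -62.8 kcal/mol.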